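Which bonds change in `CC(=O)[N-:3][N+:2](C)=[CH2:7].C[Se][CH:4]=[CH2:1]>>C[Se][C@H:4]1[CH2:7][N:2](C)[N:3](C(C)=O)[CH2:1]1`, and what sits at the reacting atoms? As drawn, from left to right, this step is a 1,3-dipolar cycloaddition of an azomethine imine to an alkene. Two bonds have to be made, C7-C4 and N3-C1, and no bond breaks as drawn. C7-N2 drops to a single bond, and C4-C1 drops to a single bond. In the azomethine imine, N3 carries the formal negative charge and an acetyl group, N2 carries the formal positive charge and a methyl group, and C7 is a methylene end doubly bonded to N2. In the alkene, C4 carries the methylseleno group and one hydrogen, and C1 is an unsubstituted methylene end. The selenium-bearing carbon C4 is the one that bonds to C7, and the methylene end C1 bonds to N3. The product `C[Se][C@H:4]1[CH2:7][N:2](C)[N:3](C(C)=O)[CH2:1]1` is an uncharged five-membered ring, and C4 is a stereocentre in it, drawn as one enantiomer. All barriers rest on electronic energies from B3LYP-D3(BJ)/def2-SVP; the zero of every barrier is the separated molecules; nothing was optimised in a solvent model: the gas-phase geometries are kept, and the energy in such a model is computed on them as they are. This step has a barrier of 8.2 kcal/mol in the gas phase and one of 10.5 kcal/mol in a conductor-like polarizable continuum model of acetonitrile: the change of medium shifts the barrier by +2.3 kcal/mol. Looking at all 221 counted steps of this class, the same change of medium shifts the barrier by +3.0 kcal/mol in the median, and by +1.4 kcal/mol to +5.1 kcal/mol in eight of ten; this step is one of the counted; it lies within that span. As for a further step of this class, add 3.0 kcal/mol to its barrier in the gas phase to estimate the one in the conductor-like model of acetonitrile, plus or minus 2.1 kcal/mol, the farthest that the span runs from its median; the margin is on the shift alone, not on how true the continuum model is; the margin of this class is larger than half of its median shift (2.1 kcal/mol against 3.0 kcal/mol): in eight of ten counted steps the barrier shifts the same way, by +1.4 kcal/mol at one end and +5.1 kcal/mol at the other. On the present step 8.2 kcal/mol plus 3.0 kcal/mol comes out at 11.2 kcal/mol; the barrier computed in the conductor-like model of acetonitrile is 10.5 kcal/mol; the two lie 0.7 kcal/mol apart, inside the margin; without the 3.0 kcal/mol of the rule the gap is 2.3 kcal/mol. This step's numbers are for its exo transition state.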